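The 2-fluorophenyl member: `Fc1ccccc1C(c1ccccc1F)[S@@H+:7][SiH2-:4]>>Fc1ccccc1C(c1ccccc1F)[S:7][SiH3:4]`

The 3-chlorophenyl member: `Clc1cccc(C(c2cccc(Cl)c2)[S@H+:7][SiH2-:4])c1>>Clc1cccc(C(c2cccc(Cl)c2)[S:7][SiH3:4])c1`

Each of the two reactions drawn here, read from left to right, is a shift of a hydrogen from sulfur to silicon in the Lewis adduct of a silylene with a single thiol molecule, the second half of the insertion into the S-H bond, computed in the gas phase.

Same in both reactions: a central carbon with one hydrogen and two identical aryl rings, bonded to S7. In each reactant S7 has three bonds, to that carbon, to Si4 and to H7, and carries a formal plus charge. Si4 sits right next to it with a formal minus charge and two hydrogens of its own. The reacting atoms are the same three in both members. S7-H7 breaks and Si4-H7 forms, in the same step. Si4 and S7 are bonded on both sides of the arrow, and the bond from S7 to the central carbon is untouched.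

What differs is the aryl group. The 2-fluorophenyl member has a fluorine on each ring, ortho to the ring carbon attached to the central carbon. The 3-chlorophenyl member has a chlorine on each ring, meta to that same ring carbon. Neither halogen sits on an atom that makes or breaks a bond, or next to one: the central carbon and the ring lie between it and S7, so the changed group is further off.

Each product is a neutral sulfide. S7 has two bonds, to the central carbon and to Si4; Si4 carries three hydrogens, the former H7 among them; neither atom has a formal charge left.

Gaps of 1.0 kcal/mol or less are left uncalled; the numbers compared are electronic energies in the gas phase; both levels use one set of geometries, optimised at B3LYP-D3(BJ)/def2-SVP; the zero of both barriers is the reactant at its lowest located minimum.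

The 2-fluorophenyl member comes to a barrier of 13.6 kcal/mol at B3LYP/def2-SVP, the 3-chlorophenyl member to one of 15.2 kcal/mol; between the two lies a gap of 1.6 kcal/mol, the 2-fluorophenyl member being the lower.

At B3LYP-D3(BJ)/def2-SVP the calculation gives 16.0 kcal/mol for the 2-fluorophenyl member and 15.4 kcal/mol for the 3-chlorophenyl member; the gap, 0.6 kcal/mol, is too close to call.

Set against B3LYP/def2-SVP, B3LYP-D3(BJ)/def2-SVP moves the 2-fluorophenyl member's barrier by +2.4 kcal/mol and the 3-chlorophenyl member's by +0.2 kcal/mol; taken as the 3-chlorophenyl member's barrier less the 2-fluorophenyl member's, the gap is +1.6 kcal/mol at B3LYP/def2-SVP and -0.6 kcal/mol at B3LYP-D3(BJ)/def2-SVP, a move of 2.2 kcal/mol.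

With 157 pairs of 136 reactions of this class counted, a barrier's move has a median size of 0.8 kcal/mol, a gap's move one of 0.8 kcal/mol, and eight of ten gaps move by no more than 2.2 kcal/mol; the order that is called at B3LYP/def2-SVP, in 72 pairs, stands at B3LYP-D3(BJ)/def2-SVP in 31, is turned round in 7 and is too close to call in 34; this pair is among those counted.

Should a further pair of this class come up, carry the gap over from B3LYP/def2-SVP to B3LYP-D3(BJ)/def2-SVP unchanged and allow 2.2 kcal/mol, which covers eight cases of ten; a single barrier moves no further here than a gap: 0.8 kcal/mol in the median against 0.8 kcal/mol; these numbers are on the change of level alone, not on how true either level is.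

The gap of this pair moves by 2.2 kcal/mol, which lies within the 2.2 kcal/mol that covers eight cases of ten; and the order that is called at B3LYP/def2-SVP cannot be called at B3LYP-D3(BJ)/def2-SVP.

How often such an estimate holds was counted on some computed cases of the class; for further cases it may hold less often.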